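The diene `C/[CH:4]=[CH:8]/[CH:1]=[CH:6]/Cl` carries a methyl group on C4 and a chlorine atom on C6, so each of its two ends bears one substituent. Its partner `CC(=O)OC[CH:5]=[O:7]` is an aldehyde: C5 is the carbonyl carbon, O7 the carbonyl oxygen, and an acetoxymethyl group stands on C5. The step as drawn is `C/[CH:4]=[CH:8]/[CH:1]=[CH:6]/Cl.CC(=O)OC[CH:5]=[O:7]>>CC(=O)OC[C@H:5]1[C@@H:4](C)[CH:8]=[CH:1][C@@H:6](Cl)[O:7]1`.

The step drawn here, read from left to right, is a hetero-Diels-Alder reaction of a diene with a heterodienophile.

Two new bonds must form, each to one end of the diene: C4-C5 at the methyl end and C6-O7 at the chlorine end. In the drawn structures C5-O7 drops to a single bond, C4-C8 and C1-C6 drop to single bonds, and C8-C1 rises to a double bond. The ring of the product has six atoms, one of them O7. In that ring the chlorine stands on C6, next to O7, and the methyl group on C4, next to the acetoxymethyl-bearing C5.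

The saddle point and the minima on both sides were optimised at B3LYP-D3(BJ)/def2-SVP. At the saddle point the reacting atoms form a ring of six atoms, and the shape is endo with respect to the acetoxymethyl group. Two further levels enter as single points on those geometries. How high is the barrier at the geometry's own level, and what is the reaction energy? What do the other two levels give, and by how much does each barrier differ from the first?

The setting, unless another is named: electronic energy, B3LYP-D3(BJ)/def2-SVP, the gas phase, with a barrier measured from the separated molecules. The calculation arrives at a barrier that comes to 17.6 kcal/mol in electronic energy above the separated molecules at B3LYP-D3(BJ)/def2-SVP in the gas phase. For the whole step, the same level gives a -29.7 kcal/mol reaction energy in electronic energy between the separate, relaxed molecules of the two sides at B3LYP-D3(BJ)/def2-SVP in the gas phase.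

The next level keeps the basis set of the optimisation and changes the functional. Its single points give a barrier that comes to 20.8 kcal/mol in electronic energy above the separated molecules at ωB97X-D/def2-SVP//B3LYP-D3(BJ)/def2-SVP in the gas phase. Set against B3LYP-D3(BJ)/def2-SVP, ωB97X-D/def2-SVP//B3LYP-D3(BJ)/def2-SVP raises the barrier, counted from the separated molecules, by 3.2 kcal/mol; both barriers are in electronic energy in the gas phase. For the whole step, these single points yield a -34.0 kcal/mol reaction energy in electronic energy between the separate, relaxed molecules of the two sides at ωB97X-D/def2-SVP//B3LYP-D3(BJ)/def2-SVP in the gas phase.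

The remaining level keeps that functional and changes the basis set. What stands for the barrier there? The single points give a barrier that comes to 24.6 kcal/mol in electronic energy above the separated molecules at ωB97X-D/def2-TZVP//B3LYP-D3(BJ)/def2-SVP in the gas phase. Set against B3LYP-D3(BJ)/def2-SVP, ωB97X-D/def2-TZVP//B3LYP-D3(BJ)/def2-SVP raises the barrier, counted from the separated molecules, by 7.0 kcal/mol; both barriers are in electronic energy in the gas phase. For the whole step, they yield a -25.7 kcal/mol reaction energy in electronic energy between the separate, relaxed molecules of the two sides at ωB97X-D/def2-TZVP//B3LYP-D3(BJ)/def2-SVP in the gas phase.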